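A: Both paths begin with the same kind of molecule and the same ring opening. Take `COC[C:1]1=[CH:6][C:8](=O)[C@H:4]1[Si](C)(C)C`, a ring of four carbons. C8 carries the ketone oxygen, C1 the methoxymethyl group, and C4 a hydrogen and the trimethylsilyl group.

B: What has to happen to it?

A: C8-C4 breaks. It is the one bond drawn as breaking, and no new bond forms between separate atoms. C8-C6 rises to a double bond. C1-C4 rises to a double bond. C6-C1 drops to a single bond. The ring is gone, and C8 ends up as the central carbon of a ketene, joined to C6 and the oxygen.

B: If the bonds are the same on both sides, where is the fork?

A: It lies in the geometry of the new alkene at C1-C4. The E-alkene path is drawn `COC[C:1]1=[CH:6][C:8](=O)[C@H:4]1[Si](C)(C)C>>COC/[C:1]([CH:6]=[C:8]=O)=[CH:4]/[Si](C)(C)C`. The Z-alkene path is drawn `COC[C:1]1=[CH:6][C:8](=O)[C@@H:4]1[Si](C)(C)C>>COC/[C:1]([CH:6]=[C:8]=O)=[CH:4]\[Si](C)(C)C`. Each one breaks the same ring bond, and the two go by different names. The two reactants are drawn as mirror images, but either enantiomer can take either path.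

B: That leaves two open questions. How far has the breaking bond gone at each transition state, and how high is each barrier?

A: Take the bond to begin with. Here, by bond order is meant the Wiberg bond order in the IAO basis, at B3LYP-D3(BJ)/def2-SVP. In the calculation, C8-C4 has made 58% of its change in bond order at the E-alkene transition state. On the other path, C8-C4 has made 57% of its change in bond order at the Z-alkene transition state.

B: And where does the saddle point stand along each path?

A: The transition state is central in both paths.

B: Now the barriers, from a common zero.

A: For all the energies, the setting, unless another is named: electronic energy, ωB97M-V/def2-TZVP//B3LYP-D3(BJ)/def2-SVP, the gas phase; a barrier is measured from the reactant at its lowest located minimum. Between the two paths, going from the E-alkene path to the Z-alkene path raises the barrier in electronic energy above the reactant at its lowest located minimum at ωB97M-V/def2-TZVP//B3LYP-D3(BJ)/def2-SVP in the gas phase by 5.7 kcal/mol, from 23.2 kcal/mol to 28.9 kcal/mol.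

B: Which path does the calculation favour?

A: The E-alkene path is favoured over the Z-alkene path, of the paths computed.

B: What sets the two transition states apart? Does the breaking bond differ in how far it has come?

A: Set side by side, the share of its change in bond order that C8-C4 has made at the E-alkene transition state, 58%, and that at the Z-alkene transition state, 57%, are about the same.

B: And the two ends of the paths, reactant and product?

A: For those, the reaction energy in electronic energy between the reactant and the product, each at its lowest located minimum at ωB97M-V/def2-TZVP//B3LYP-D3(BJ)/def2-SVP in the gas phase on the E-alkene path, -2.5 kcal/mol, and that on the Z-alkene path, -2.2 kcal/mol, are about the same.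

B: One last look: what do the barriers come to at the level of the geometries?

A: There, the barrier in electronic energy above the reactant at its lowest located minimum at B3LYP-D3(BJ)/def2-SVP in the gas phase on the Z-alkene path, 26.0 kcal/mol, is higher than that on the E-alkene path, 21.7 kcal/mol.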